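The forecaster could see the structures, the bonds that change and the level and medium of the calculation, and it could see no energy, no length and no charge. The reaction in front of it was `CS(=O)(=O)[C:8]([CH:3]=[CH2:1])=[CH2:5].O=[N+]([O-])[C:4]#[C:6]C(F)(F)F>>CS(=O)(=O)[C:8]1=[CH:3][CH2:1][C:4]([N+](=O)[O-])=[C:6](C(F)(F)F)[CH2:5]1`. The step drawn here, read from left to right, is a Diels-Alder reaction with an alkyne as the dienophile. Partner A is `[CH2:1]=[CH:3][C:8](=[CH2:5])S(C)(=O)=O`, which bears C1, C3, C5 and C8, and partner B is `O=[N+]([O-])[C:4]#[C:6]C(F)(F)F`, which bears C4 and C6.

The drawing can be read atom by atom. Partner A is a chain of four carbons that runs C1, C3, C8, C5, with C1-C3 and C8-C5 drawn double and C3-C8 drawn single. C1 and C5 are methylene ends, C3 carries one hydrogen, and the methylsulfonyl group stands on C8, an inner carbon of the chain. Partner B has the triple bond C4-C6, with the nitro group on C4 and the trifluoromethyl group on C6, and neither of these carbons carries a hydrogen. Two bonds form, C1-C4 and C5-C6, and each joins an end of the chain to a carbon of the triple bond. In the product C1-C3 and C8-C5 are drawn single, while C3-C8 and C4-C6 are drawn double. The carbons C1, C3, C8, C5, C6 and C4 thus make up a six-membered ring, and all three groups stay on the carbons that bore them.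

The forecaster began with the height of the barrier. It reasoned that the nitro and trifluoromethyl groups would make the alkyne strongly electron-poor and a very eager dienophile. It thought that the methylsulfonyl group on C8 would drain electron density from the diene and make it a poorer donor. The two effects were expected to cancel in part, so the barrier should lie below that of an unactivated diene and alkyne and should still stay clear of very low values. Bending the linear carbons of the alkyne was thought to add to the barrier. The forecaster inferred a single value from that balance.

The geometry was argued from the nitro group. The forecaster expected a noticeably asynchronous transition state. It reasoned that bonding at C6 would let negative character gather on C4, where the nitro group should stabilize it. C5-C6 should therefore be the shorter forming bond and C1-C4 the longer one. The forecaster reasoned that a strongly exothermic step should avoid a late transition state, and that the position along the path should be central.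

The calculation takes up the same questions in turn. The setting, unless another is named: electronic energy, PBE0-D3(BJ)/def2-TZVP//B3LYP-D3(BJ)/def2-SVP, the gas phase, with a barrier measured from the separated molecules. The overall step comes with a -90.9 kcal/mol reaction energy at PBE0-D3(BJ)/def2-TZVP//B3LYP-D3(BJ)/def2-SVP in the gas phase, in electronic energy, between the separate, relaxed molecules of the two sides. Between the two ends lies a saddle point with a single imaginary frequency of 293i cm-1. How high does it stand? The climb comes out as a 4.3 kcal/mol barrier at PBE0-D3(BJ)/def2-TZVP//B3LYP-D3(BJ)/def2-SVP in the gas phase, in electronic energy, above the separated molecules. The blind forecast of 18.0 kcal/mol for the barrier in electronic energy above the separated molecules at PBE0-D3(BJ)/def2-TZVP//B3LYP-D3(BJ)/def2-SVP in the gas phase lies 13.7 kcal/mol over the calculated value.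

The next question is how far apart the reacting carbons stand at that point. The optimised structure has a C1-C4 distance of 2.41 Å at the transition state, and the forecast of 2.35 Å for C1-C4 is 0.06 Å shorter than the calculated value and counts as a hit. The second forming bond appears as a C5-C6 distance of 2.38 Å. The forecast of 2.10 Å for C5-C6 is 0.28 Å shorter than the calculated value. The path ends with a C1-C4 distance of 1.50 Å at the product end of the path and a C5-C6 distance of 1.51 Å.

What do the frontier orbitals of the two partners look like? The gap from the HOMO of partner B to the LUMO of partner A at B3LYP-D3(BJ)/def2-SVP, 7.1 eV, is larger than the gap from the HOMO of partner A to the LUMO of partner B at B3LYP-D3(BJ)/def2-SVP, 3.7 eV. Charges are IAO charges and bond orders are Wiberg bond orders in the IAO basis, at B3LYP-D3(BJ)/def2-SVP. The electron count at the saddle point comes next: partner A has given up 0.18 e of charge at the transition state, and partner B has taken up 0.18 e of charge at the transition state.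

Bond orders give the view of every changing bond at once. The forming bonds carry a C1-C4 bond order of 0.20 at the transition state and a C5-C6 bond order of 0.22. Along the chain of partner A stand a C3-C8 bond order of 1.25, a C1-C3 bond order of 1.65 and a C8-C5 bond order of 1.62. The triple bond of partner B appears with a C4-C6 bond order of 2.47.

The motion across the saddle point comes next. C1-C4 makes up 49% of the stretching of the two forming bonds in the imaginary mode, and C5-C6 makes up 51% of the stretching of the two forming bonds in the imaginary mode. Along the path C5-C6 and C1-C4 change together. The path runs in two stages through a single transition state, with no minimum between them.

How far have the forming bonds come? C1-C4 stands at 19% of its change in bond order at the transition state, and C5-C6 stands at 22% of its change in bond order. On average the two forming bonds stand at 20% of their change in bond order. On the position of the saddle point along the path, the blind forecast that the transition state would be central does not hold: the transition state is early.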